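`Clc1cccc[c:2]1[CH-:4][O:5][CH2:9][CH:8]=[CH2:6]`

Let us begin with what both reactions share. In each, the carbon C4 carries the negative charge as drawn and is bound to O5. O5 is bound to the methylene carbon C9, C9 is joined to C8, and C8 is double-bonded to the terminal carbon C6. We write both on the board, the 2-chlorophenyl member as `Clc1cccc[c:2]1[CH-:4][O:5][CH2:9][CH:8]=[CH2:6]>>Clc1cccc[c:2]1[C@@H:4]([CH2:6][CH:8]=[CH2:9])[O-:5]` and the tert-butoxycarbonyl member as `CC(C)(C)O[C:2](=O)[CH-:4][O:5][CH2:9][CH:8]=[CH2:6]>>CC(C)(C)O[C:2](=O)[C@H:4]([CH2:6][CH:8]=[CH2:9])[O-:5]`.

In both drawings, C6-C4 forms and C9-O5 breaks in the same step. C8-C9 rises to a double bond. C6-C8 drops to a single bond. The product in each case is an alkoxide with its charge on O5.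

One thing differs: the group on C4. One member has a 2-chlorophenyl ring there, the other a tert-butoxycarbonyl group. The change therefore sits directly on an atom that gains a bond.

That leaves us with some open questions. How high is the barrier in each member? At the saddle point, which of the two bonds has come further? What charge does C4 carry there? Where does each step end?

We start with the energies. Here the level is ωB97M-V/def2-TZVP//B3LYP-D3(BJ)/def2-SVP in the gas phase, energies are told in electronic energy and a barrier is measured from the reactant at its lowest located minimum, save where something else is named. For the barrier itself, going from the 2-chlorophenyl member to the tert-butoxycarbonyl member raises the barrier in electronic energy above the reactant at its lowest located minimum at ωB97M-V/def2-TZVP//B3LYP-D3(BJ)/def2-SVP in the gas phase by 3.0 kcal/mol, from 12.5 kcal/mol to 15.5 kcal/mol.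

Now we turn to the two transition states, and we need our terms for bonds and charges. The charges are IAO charges and the bond orders are of Wiberg's kind, in the IAO basis, at B3LYP-D3(BJ)/def2-SVP. The varied group stands on C4, one end of the forming bond. We therefore set C6-C4 against C9-O5 in each member. We find that C9-O5 is further along than C6-C4 at the transition state of the 2-chlorophenyl member, and that C9-O5 is further along than C6-C4 at the transition state of the tert-butoxycarbonyl member. Placing these saddle points on the path, the transition state is early in both members.

Next we look at C4, the atom that carries the group. The charge on C4 at the transition state of the 2-chlorophenyl member, -0.06 e, is more positive than that at the transition state of the tert-butoxycarbonyl member, -0.10 e.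

What about the remaining measures of the reacting atoms? The two members are about the same in the mean share of their change in bond order that the two forming and breaking bonds have made, the charge on C6, the charge on C9, the charge on O5 and the synchronicity, all at the transition state.

We follow each step through to its product. The reaction energy in electronic energy between the reactant and the product, each at its lowest located minimum at ωB97M-V/def2-TZVP//B3LYP-D3(BJ)/def2-SVP in the gas phase for the tert-butoxycarbonyl member, -11.6 kcal/mol, is higher than that for the 2-chlorophenyl member, -22.6 kcal/mol.

We close on the pair of barriers once again: the barrier in electronic energy above the reactant at its lowest located minimum at B3LYP-D3(BJ)/def2-SVP in the gas phase for the 2-chlorophenyl member, 6.4 kcal/mol, is lower than that for the tert-butoxycarbonyl member, 9.1 kcal/mol.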